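Let us begin with what stays the same in both reactions. The molecule `CC(C)=[S+][O-]` is common to both, and each time it meets a terminal triple bond with a single methylene carbon on the inner alkyne carbon. On the board we draw the trifluoromethyl member: `C[C:7](C)=[S+:1][O-:9].FC(F)(F)C[C:4]#[CH:6]>>C[C:7]1(C)[S:1][O:9][CH:6]=[C:4]1CC(F)(F)F`. Two bonds form, C7-C4 and O9-C6, so a ring of five atoms closes through C7, S1, O9, C6 and C4. C7-S1 drops to a single bond, and the triple bond between C4 and C6 becomes a double bond.

Now the one change. The methylene carbon carries a trifluoromethyl group in `[CH:6]#[C:4]CC(F)(F)F` and a fluorine atom in `[CH:6]#[C:4]CF`. That carbon forms and breaks nothing itself, and it stands next to C4, which takes a new bond. The varied group therefore sits one atom further off, on the neighbour of a reacting atom. What does this swap do to the barrier? Does it reach the two new bonds differently? And where does each step end?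

We need a convention on the board: energies are given in electronic energy at ωB97M-V/def2-TZVP//B3LYP-D3(BJ)/def2-SVP in the gas phase and a barrier is counted from the separated molecules, unless something else is named. For the barrier itself, from the trifluoromethyl member to the fluoro member the barrier in electronic energy above the separated molecules at ωB97M-V/def2-TZVP//B3LYP-D3(BJ)/def2-SVP in the gas phase goes down by 1.2 kcal/mol, from 24.6 kcal/mol to 23.4 kcal/mol.

Let us look at each transition state. The methylene carbon is attached to C4. The bond to ask about next is therefore C7-C4, then O9-C6 at the other end of the triple bond. To speak of progress we fix our terms: the bond orders are of Wiberg's kind, in the IAO basis, at B3LYP-D3(BJ)/def2-SVP. Which of the two new bonds has come further? At the transition state of the trifluoromethyl member, O9-C6 and C7-C4 are about equally far along. Turning to the other member, at the transition state of the fluoro member, O9-C6 and C7-C4 are about equally far along. And where on the path do we stand? In the calculation, the transition state is early in both members. Setting the two structures side by side, the two members are about the same in the C7-C4 distance, the O9-C6 distance, the mean share of their change in bond order that the two forming bonds have made and the synchronicity, all at the transition state.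

Now the far end of the path, at the products. Here the reaction energy in electronic energy between the separate, relaxed molecules of the two sides at ωB97M-V/def2-TZVP//B3LYP-D3(BJ)/def2-SVP in the gas phase for the fluoro member, -50.3 kcal/mol, is lower than that for the trifluoromethyl member, -47.6 kcal/mol.

The two barriers come up once more on the board, from the method behind the geometries: the barrier in electronic energy above the separated molecules at B3LYP-D3(BJ)/def2-SVP in the gas phase for the trifluoromethyl member, 14.7 kcal/mol, is higher than that for the fluoro member, 13.6 kcal/mol.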